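Two hydrogen shifts leave from one and the same molecule, `CO/[CH:5]=[CH:1]/[CH:3]=[CH:2]\[CH:11]=[C:7](\C)[CH3:4]`, and they part at the atom that receives the hydrogen. The chain holds three double bonds in alternation, C1-C5, C2-C3 and C7-C11. C5 bears the methoxy group, and C7 bears two methyl groups, one of which is C4 with its hydrogen H4. In both paths H4 leaves C4, and H4-C4 breaks.

One path is the one-five hydrogen shift to EZ-triene, drawn as `CO/C=C/[CH:3]=[CH:2]\[CH:11]=[C:7](\C)[CH3:4]>>CO/C=C/[CH2:3]/[CH:2]=[CH:11]\[C:7](C)=[CH2:4]`. Here H4 lands on C3: H4-C3 forms, C4-C7 and C11-C2 rise to double bonds, and C7-C11 and C2-C3 drop to single bonds. The double bond that carries the methoxy group stays as it is, and in the product C3 is a methylene group that separates this double bond from the other two.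

The other path is the one-seven hydrogen shift to ZZ-triene, drawn as `CO/[CH:5]=[CH:1]/[CH:3]=[CH:2]\[CH:11]=[C:7](\C)[CH3:4]>>CO[CH2:5]/[CH:1]=[CH:3]\[CH:2]=[CH:11]/[C:7](C)=[CH2:4]`. Here H4 travels to C5, the carbon with the methoxy group: H4-C5 forms, C4-C7, C11-C2 and C3-C1 rise to double bonds, and C7-C11, C2-C3 and C1-C5 drop to single bonds. All three double bonds shift along the chain, and the product keeps them in an unbroken row, with C5 as a methylene group between that row and the methoxy oxygen.

Where bonds are followed below, bond orders are Wiberg bond orders in the IAO basis, at B3LYP-D3(BJ)/def2-SVP. Three questions stand open at this fork. How far has each new bond to H4 come at its transition state, and is the breaking bond in balance with it? How high does each transition state stand? And what sets the two transition states apart?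

Take the one-five hydrogen shift to EZ-triene, in which the hydrogen passes from C4 to C3. H4-C3 has covered 49% of the way to its product bond order at the transition state of the one-five hydrogen shift to EZ-triene path. For the two bonds to this hydrogen, at the transition state of the one-five hydrogen shift to EZ-triene path, H4-C4 and H4-C3 are about equally far along.

Now the one-seven hydrogen shift to ZZ-triene, in which the hydrogen passes from C4 to C5. H4-C5 has covered 53% of the way to its product bond order at the transition state of the one-seven hydrogen shift to ZZ-triene path. Here too the two bonds to the hydrogen can be set against each other: at the transition state of the one-seven hydrogen shift to ZZ-triene path, H4-C4 and H4-C5 are about equally far along.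

The heights come next. What follows is electronic energy at ωB97M-V/def2-TZVP on geometries from B3LYP-D3(BJ)/def2-SVP in the gas phase wherever nothing else is named, with each barrier counted from the reactant at its lowest located minimum. For the two saddle points, from the one-seven hydrogen shift to ZZ-triene path to the one-five hydrogen shift to EZ-triene path the barrier in electronic energy above the reactant at its lowest located minimum at ωB97M-V/def2-TZVP//B3LYP-D3(BJ)/def2-SVP in the gas phase goes up by 10.8 kcal/mol, from 34.7 kcal/mol to 45.5 kcal/mol. On this comparison, the one-seven hydrogen shift to ZZ-triene path is favoured over the one-five hydrogen shift to EZ-triene path, of the paths computed.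

What sets the two transition states apart? One question is where each stands on its own path, and here the transition state is central in both paths. Another is how the bond changes are shared out at the saddle point, and the two paths are about the same in the mean share of their change in bond order that the two forming and breaking bonds have made, the share of its change in bond order that H4-C4 has made and the synchronicity, all at the transition state.

What differs can be read from the drawn structures. The receiving atom is C3 in one path and C5 in the other, and the bonds on the list of changes number six in the one-five shift and eight in the one-seven shift. The products differ as well, `C=C(C)/C=C\C/C=C/OC` on one side and `C=C(C)/C=C\C=C/COC` on the other. Between these two products, the reaction energy in electronic energy between the separate, relaxed molecules of the two sides at ωB97M-V/def2-TZVP//B3LYP-D3(BJ)/def2-SVP in the gas phase on the one-five hydrogen shift to EZ-triene path, 9.1 kcal/mol, is lower than that on the one-seven hydrogen shift to ZZ-triene path, 11.9 kcal/mol.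

The same two saddle points also carry a second pair of barriers, and the barrier in electronic energy above the reactant at its lowest located minimum at B3LYP-D3(BJ)/def2-SVP in the gas phase on the one-five hydrogen shift to EZ-triene path, 44.0 kcal/mol, is higher than that on the one-seven hydrogen shift to ZZ-triene path, 29.4 kcal/mol.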